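`O=C[C:5](=[CH2:1])[CH2:8][S:2][C:3]#[N:7]>>O=C[C:5]([CH2:1][N:7]=[C:3]=[S:2])=[CH2:8]`

`FC(F)[C:5](=[CH2:1])[CH2:8][S:2][C:3]#[N:7]>>FC(F)[C:5]([CH2:1][N:7]=[C:3]=[S:2])=[CH2:8]`

The two reactions drawn here belong to one class: read from left to right, each is a [3,3]-sigmatropic rearrangement of an allylic cyanate or thiocyanate to an isocyanate or isothiocyanate.

Single change: the group on C5. The formyl member has a formyl group there, the difluoromethyl member a difluoromethyl group; everything else is drawn alike. Each reactant is an allylic thiocyanate: C5 carries a double bond to the methylene carbon C1 and a single bond to the methylene carbon C8, C8 is bonded to S2, and S2 holds the cyano group, C3 triple-bonded to N7. For both members, N7-C1 forms and S2-C8 breaks. C5-C1 drops to a single bond, C8-C5 rises to a double bond, C3-S2 rises to a double bond and N7-C3 drops to a double bond. C5, the atom bearing the changed group, is an end of neither N7-C1 nor S2-C8; it stands next to C1 and to C8, which are. Each product is an allylic isothiocyanate, with C8 as the methylene end of the alkene.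

No structure is optimised anew for the other kind of energy: geometries and harmonic frequencies are those of B3LYP-D3(BJ)/def2-SVP; for either member a barrier is the height above the reactant at its lowest located minimum; at 1.0 kcal/mol or less a gap counts as too close to call; the level B3LYP-D3(BJ)/def2-SVP and the gas phase hold for every barrier here; for the free energies every molecule counts as an ideal gas at 1 atm and 298.15 K.

In electronic energy, the formyl member has a barrier of 20.1 kcal/mol and the difluoromethyl member one of 18.9 kcal/mol: the two lie 1.2 kcal/mol apart, and the difluoromethyl member has the lower barrier.

The formyl member comes to a barrier of 20.7 kcal/mol in free energy, the difluoromethyl member to one of 19.4 kcal/mol; the difluoromethyl member's is the lower by 1.3 kcal/mol.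

With the change of the kind of energy the formyl member's barrier moves by +0.6 kcal/mol and the difluoromethyl member's by +0.5 kcal/mol; taken as the difluoromethyl member's barrier less the formyl member's, the gap is -1.2 kcal/mol in electronic energy and -1.3 kcal/mol in free energy, a move of 0.1 kcal/mol.

Taking the counted pairs of the class together, 206 pairs of 148 reactions, 0.6 kcal/mol is the median size of a barrier's move and 0.4 kcal/mol that of a gap's; eight of ten gaps move by 1.1 kcal/mol or less; among the 141 pairs with a called gap in electronic energy the order is the same in free energy for 125, the other way round for none and too close to call for 16; this pair is among those counted.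

For a further pair of this class, what the gap is in electronic energy serves as the estimate in free energy, and 1.1 kcal/mol is what eight of ten keep within; a barrier by itself moves by 0.6 kcal/mol in the median, more than a gap (0.4 kcal/mol) but less than twice as far; how true the harmonic treatment is lies outside these numbers.

For this pair the gap's move is 0.1 kcal/mol: within the 1.1 kcal/mol of eight in ten; the difluoromethyl member has the lower barrier in electronic energy and in free energy alike: the order holds.

How often such an estimate holds was counted on some computed cases of the class; for further cases it may hold less often.

On the same geometries the more reliable ωB97M-V/def2-TZVP gives electronic barriers of 27.9 kcal/mol for the formyl member and 26.7 kcal/mol for the difluoromethyl member.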